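`C[C:6](=[CH2:8])[C@H:9](O)[NH:3]C`

On C9 of the reactant sit a hydroxyl group and a methylamino group, and the next carbon, C6, carries a methyl group and a double bond to the methylene end C8. The reaction as drawn is `C[C:6](=[CH2:8])[C@H:9](O)[NH:3]C>>C[C@:6]1([NH:3]C)[CH2:8][C@@H:9]1O`. In the drawn product, C6 bears the methyl group and the methylamino group, C9 keeps its hydroxyl group, and C6, C8 and C9 make up a three-membered ring. Reading across, C9-N3 breaks, N3-C6 forms, C9-C8 forms and closes the ring, and C6-C8 drops to a single bond.

From the structures one would expect C9-N3 to give way first. The forecaster reasoned that the hydroxyl group on C9 and the alkene would help the nitrogen to leave. It pictured the nitrogen then swinging over to C6, which would force C8 and C9 together. The forecaster concluded that the path would run in two stages, with the stretching of C9-N3 first and the two new bonds only afterward. The forecaster judged that such a migration would be costly with no solvent to stabilise separated charge. It expected a late transition state that would look like the partly closed ring.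

For what follows, barriers are counted from the minimum at the reactant end of the path; unless something else is named they are given in electronic energy, in the gas phase, at B3LYP-D3(BJ)/def2-SVP, and bond orders are Wiberg bond orders in the IAO basis and charges are IAO charges. Keep an eye on N3 and on the bonds C9-N3, N3-C6 and C9-C8: 25% into the stretch of the path in which the bonds change, the electronic energy at B3LYP-D3(BJ)/def2-SVP in the gas phase stands at 65.5 kcal/mol above the minimum at the reactant end of the path; C9-C8 is 2.42 Å long (bond order 0.02), N3-C6 is 1.95 Å long (0.23), C9-N3 is 1.90 Å long (0.66).

Where does the transition state lie on the path? The transition state comes at 42% of the stretch of the path in which the bonds change. The blind forecast that the transition state would be late does not hold: judged by how far the bond changes have come at the transition state, 47% on average (under 40% early, over 60% late), the transition state is central; the per cent of the stretch says where it lies on the way, which is another measure.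

How high does it stand? The calculation gives a barrier of 85.2 kcal/mol in electronic energy above the minimum at the reactant end of the path at ωB97M-V/def2-TZVP//B3LYP-D3(BJ)/def2-SVP in the gas phase. Beside it stands a barrier of 80.8 kcal/mol in electronic energy above the minimum at the reactant end of the path at B3LYP-D3(BJ)/def2-SVP in the gas phase. The blind forecast of 56.0 kcal/mol for the barrier in electronic energy above the minimum at the reactant end of the path at B3LYP-D3(BJ)/def2-SVP in the gas phase was 24.8 kcal/mol too low.

Do the bonds change one after the other or together? The blind forecast that the path would run in two stages does not hold: along the path the bonds change in one stage. The sequence at C9: the forecast that C9-N3 would change before C9-C8 along the path holds: along the path C9-N3 changes before C9-C8. C9-N3 reaches half of its change at 35% of the stretch of the path in which the bonds change, and C9-C8 reaches half of its change at 56% of that stretch.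

Back to C9-N3 and C9-C8: 74% into the stretch of the path in which the bonds change, the electronic energy at B3LYP-D3(BJ)/def2-SVP in the gas phase stands at 63.1 kcal/mol above the minimum at the reactant end of the path; C9-C8 is 2.10 Å long (bond order 0.69), N3-C6 is 1.47 Å long (0.94), C9-N3 is 2.38 Å long (0.08). The point at 74% of that stretch is not the path's end: its energy stands 54.1 kcal/mol above the minimum at the product end of the path. The step has a 9.0 kcal/mol reaction energy in electronic energy between the minima at the two ends of the path at B3LYP-D3(BJ)/def2-SVP in the gas phase.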